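Notes to self on this quaternisation step. The forecaster could see the structures, the bonds that change, the level, the medium and what was being asked. It could see no number from the calculation.

The reaction as drawn: `O=C(NO)c1ccc(-c2cn([C@H]3C[C@H](CO)[N:6](CCCc4ccccc4)C3)nn2)cc1.C=C[CH2:5][Br:2]>>C=C[CH2:5][N@+:6]1(CCCc2ccccc2)C[C@@H](n2cc(-c3ccc(C(=O)NO)cc3)nn2)C[C@@H]1CO.[Br-:2]`.

The step drawn here, read from left to right, is a displacement of halide from an alkyl halide by a tertiary amine.

Reading the drawing: N6 sits in a five-membered ring and carries a three-carbon chain that ends in a phenyl ring. C5 is the methylene carbon of the allyl bromide, bonded to Br2 and to the vinyl group. N6-C5 forms and C5-Br2 breaks. The left side is two neutral molecules, and the right side is a cation and a bromide anion.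

The forecaster reasoned that bromide would leave easily. The forecaster thought that the vinyl group would ease the barrier through overlap with its pi system. It also judged that the tertiary nitrogen would be a reasonably strong nucleophile. The hydroxymethyl group might help too, the forecaster argued, by directing its hydrogen toward the departing bromide. The forecaster reasoned that bringing two molecules together would cost free energy. It concluded that the barrier should be an electronic barrier plus that cost.

For the geometry, the forecaster reasoned that nothing around the molecules would stabilise the separating charges. It expected C5-Br2 to be clearly stretched at the transition state. It also expected N6-C5 to be fairly short there, though clearly longer than in the product.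

Now the energy. The level is OrbMol v2 in the gas phase, the energies are given in free energy (low modes after Grimme, 1 atm) and a barrier is counted from the separated molecules, unless something else is named.

No DFT was run here: OrbMol v2 is a neural network potential fitted to ωB97M-V/def2-TZVPD data; only one starting conformer was followed.

For this step the calculation finds a barrier of 38.3 kcal/mol. The blind forecast of 21.0 kcal/mol for the barrier was 17.3 kcal/mol too low. Across the whole step, the two sides differ by a reaction energy of 95.4 kcal/mol between the separate, relaxed molecules of the two sides.

On to the geometry of the displacement. By bond order is meant the Wiberg bond order from GFN2-xTB, by charge the GFN2-xTB charge, on the potential's geometries. The three reacting atoms make an angle N6-C5-Br2 of 162° at the transition state. The two changing bonds carry an N6-C5 bond order of 0.36 at the transition state and a C5-Br2 bond order of 0.44.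

Next, the bond to bromine: the optimised structures have C5-Br2 at 1.96 Å at the reactant end of the path and C5-Br2 at 2.58 Å at the transition state. The forecast of 2.47 Å for C5-Br2 was 0.11 Å too short, which counts as a hit.

Then the bond to nitrogen, where the computed structures have N6-C5 at 1.52 Å at the product end of the path and N6-C5 at 1.98 Å at the transition state. The forecast of 2.12 Å for N6-C5 was 0.14 Å too long, which counts as a hit. The uphill reaction energy belongs to the gas phase, where nothing solvates the ions that form; in a polar solvent such an alkylation as a rule runs downhill.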